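The reaction as drawn is `[CH:5](=[CH:8]\C(=O)c1ccc(O)cc1)/c1c2OC(C)(C=Cc2c(c(c1O)C/C=C(\C)CCC=C(C)C)O)C.[cH:6]1[cH:2][cH:3]o[cH:4]1>>c1(O)ccc(C(=O)[C@H:8]2[C@H:4]3O[C@H:3]([CH:2]=[CH:6]3)[C@@H:5]2c2c3OC(C)(C=Cc3c(c(C/C=C(/CCC=C(C)C)C)c2O)O)C)cc1`. The forecaster's first thought was that the furan would act as the diene through C3 and C4, with the alkene C5-C8 as the dienophile. It expected both new bonds to arise in a single concerted step. The forecaster was shown the structures, the changing bonds, the method and what was asked, but no number. The forecaster reasoned that furan should be a reluctant diene because the reaction would sacrifice the stabilisation of its ring. The forecaster judged that the aryl ketone group would activate the alkene by lowering its acceptor orbital, but that several effects should offset this. The forecaster argued that the oxygen donors on the ring at C5 would push electron density into the enone and weaken its electrophilicity. It expected that ring to twist as C5 pyramidalised, and it expected the conjugation between ring and alkene to be lost at the transition state. The forecaster thought that the electron-donating hydroxyphenyl group on the ketone would temper the activation further. The forecaster also reasoned that contacts between the furan and the large substrate would be partly lost or reorganised at the transition state, and that this would add to the barrier. The forecaster therefore expected a barrier somewhat above that of furan with a simple enone. The forecaster reasoned that the polarisation of the enone would make C5 the electrophilic terminus as the carbon beta to the carbonyl. It concluded that C5-C3 should be the shorter forming bond at the saddle point. It expected the groups around C5 to restrain this difference slightly and not to reverse it. The forecaster expected C8-C4 to be considerably longer than C5-C3.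

In the drawn product, two bonds have formed, C5-C3 and C8-C4, and the ring oxygen bridges C3 and C4. C5-C8 turns into a single bond, C3-C2 and C6-C4 drop to single bonds, and C2-C6 rises to a double bond. The drawing shows a Diels-Alder reaction. Both geometries and energies rest on a neural network potential named OrbMol v2. The potential was fitted to ωB97M-V/def2-TZVPD. Energies and geometries both include a correction from a small network taught on like steps at the potential's target DFT level. Gas-phase electronic energy is meant, measured from the two partners' complex. The calculation assigns the step an activation barrier of 28.1 kcal/mol. The blind forecast of 27.0 kcal/mol for the barrier ended up 1.1 kcal/mol too low. The same step has a -1.1 kcal/mol reaction energy between the path's two minima. One conformer and arrangement of the partners was followed, and a lower one may exist.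

GFN2-xTB gave charges and Wiberg bond orders. The two forming bonds appear as C5-C3 with a bond order of 0.42 at the transition state and C8-C4 with a bond order of 0.31. The alkene contributes C5-C8 with a bond order of 1.37. The furan ring carries C3-C2 with a bond order of 1.27, C2-C6 with a bond order of 1.56 and C6-C4 with a bond order of 1.32. Between the two molecules, the substrate has taken up electron density at the transition state, and the furan has given up electron density at the saddle point. The product has C5-C3 of length 1.56 Å at the product end and C8-C4 measuring 1.57 Å at the path's product end. The saddle point has C5-C3 measuring 2.01 Å. The forecast of 2.08 Å for C5-C3 proved 0.07 Å too long. Its other forming bond appears as C8-C4 measuring 2.20 Å in the transition structure. The guess of 2.45 Å for C8-C4 turned out 0.25 Å too long. The carbonyl group on the alkene lies away from the diene (exo), and the other approach is not told here.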